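In the reaction `[H]/N=[C:1]1\[N:3]([CH2:7]C)[CH:4]1C>>C[CH2:7][CH:4](C)[N:3]=[C:1]=N`, the bonds change within a ring of four atoms at the saddle point: C1, N3, C7 and C4. A carbon-carbon bond forms, a carbon-carbon bond breaks, a carbon-nitrogen bond breaks and a carbon-nitrogen single bond becomes a double bond: this pattern the step shares with the other members of its class, steps that start from one molecule, all from two public data sets, all recomputed at one level. For the class it counts which bonds change and which of them share an atom, nothing else in the molecule; no member has more than 10 non-hydrogen atoms. The reactant is a three-membered ring of two carbons and one nitrogen: C1, C4 and N3. C1 is an imine carbon, and its double bond runs outside the ring to a nitrogen that bears one hydrogen. N3 is bonded to both ring carbons and carries an ethyl group through the methylene carbon C7. C4 carries a methyl group and one hydrogen. The ethyl group changes its point of attachment: C7-N3 breaks and C4-C7 forms, which places C7 on the neighbouring ring atom. In the same step C4-C1 breaks, and the three-membered ring opens. N3-C1 rises to a double bond. The product is an open chain with two new features. One is the new carbon-carbon bond, which gives C4 a methyl group, an ethyl group, one hydrogen and N3 as its four substituents. The other is a pair of adjacent double bonds at C1, one to N3 and one to the terminal nitrogen. N3 now bears C4 by a single bond and C1 by a double bond, and C7 now bears C4, its methyl group and two hydrogens. Both barriers count from the minimum at the reactant end of the path, at B3LYP-D3(BJ)/def2-SVP, with geometries and harmonic frequencies of that level, as an ideal gas at 298.15 K and 1 atm; in this class one molecule passes through the saddle point. Three terms lead from the electronic barrier to the free energy of activation: zero-point energy, thermal enthalpy, and minus the temperature times the entropy, each as a change. The electronic barrier of this step, 76.5 kcal/mol, becomes 74.9 kcal/mol in free energy: the correction amounts to -1.6 kcal/mol. Counted over 151 of the class's steps, the correction has a median of -3.0 kcal/mol; the middle four fifths reach from -4.1 kcal/mol to -1.5 kcal/mol; the step told here lies inside that range. To estimate a further step of this class, take 3.0 kcal/mol off its electronic barrier and expect to be within 1.5 kcal/mol, as for at least four in five counted steps. 76.5 kcal/mol less 3.0 kcal/mol leaves 73.5 kcal/mol; computed: 74.9 kcal/mol; the gap, 1.4 kcal/mol, lies inside the margin.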